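`C1CCC(=[S:1])C1.Clc1ccc([C:4](=[O:7])[O:3][OH:6])cc1`

I start with what is drawn. One partner is a five-membered carbon ring. One ring carbon carries S1 through a double bond, and nothing else sits on S1. In the other partner a para-chlorophenyl group sits on C4. C4 holds O7 as a carbonyl oxygen and O3 through a single bond. O3 is bonded to O6, and O6 carries H6.

I write the change out: `C1CCC(=[S:1])C1.Clc1ccc([C:4](=[O:7])[O:3][OH:6])cc1>>C1CCC(=[S:1]=[O:6])C1.Clc1ccc([C:4]([OH:7])=[O:3])cc1`.

As drawn, from left to right, this step is an oxidation of a thiocarbonyl compound at sulfur to a sulfine (a thiocarbonyl oxide) by a peracid.

I read the bonds off the two sides. S1-O6 forms. O6-O3 breaks. O6-H6 breaks. H6-O7 forms. O3-C4 rises to a double bond. C4-O7 drops to a single bond.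

How hard should this be from the structures alone? The forecaster judged the thiocarbonyl sulfur to be a soft and accessible nucleophile. It reasoned that the para-chlorophenyl group would make the peroxide oxygen a better electrophile. The forecaster argued that both features would lower the barrier. How far down should the step go? The forecaster reasoned that a weak oxygen-oxygen single bond would be traded for a strong sulfur-oxygen bond. It thought the double bond to carbon would weaken that new bond somewhat.

Now I fix my conventions. Barriers are counted from the separated molecules; unless something else is named they are given in electronic energy, in the gas phase, at ωB97M-V/def2-TZVP//B3LYP-D3(BJ)/def2-SVP.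

I go to the saddle point. The calculation gives a barrier of 14.2 kcal/mol in electronic energy above the separated molecules at ωB97M-V/def2-TZVP//B3LYP-D3(BJ)/def2-SVP in the gas phase.

The blind forecast of 10.0 kcal/mol for the barrier in electronic energy above the separated molecules at ωB97M-V/def2-TZVP//B3LYP-D3(BJ)/def2-SVP in the gas phase was 4.2 kcal/mol too low.

I go through the kinds of energy one at a time. Zero-point energy comes next, and I write down a barrier of 13.6 kcal/mol in electronic energy with zero-point energy above the separated molecules at ωB97M-V/def2-TZVP//B3LYP-D3(BJ)/def2-SVP in the gas phase.

The enthalpy of activation is the heat that must go in at constant pressure to carry the starting molecules up to the saddle point. For that quantity I note a barrier of 13.8 kcal/mol in enthalpy above the separated molecules at ωB97M-V/def2-TZVP//B3LYP-D3(BJ)/def2-SVP in the gas phase.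

Now free energy. I take a barrier of 24.2 kcal/mol in free energy (harmonic, 1 atm) above the separated molecules at ωB97M-V/def2-TZVP//B3LYP-D3(BJ)/def2-SVP in the gas phase. The low modes are the next switch, and they bring a barrier of 26.2 kcal/mol in free energy (low modes after Grimme, 1 atm) above the separated molecules at ωB97M-V/def2-TZVP//B3LYP-D3(BJ)/def2-SVP in the gas phase. The standard state is the last switch. In the harmonic treatment I reach a barrier of 22.3 kcal/mol in free energy (harmonic, 1 M) above the separated molecules at ωB97M-V/def2-TZVP//B3LYP-D3(BJ)/def2-SVP in the gas phase. With the low modes after Grimme I reach a barrier of 24.3 kcal/mol in free energy (low modes after Grimme, 1 M) above the separated molecules at ωB97M-V/def2-TZVP//B3LYP-D3(BJ)/def2-SVP in the gas phase.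

Where does the count begin? The two partners also form a complex, and I can start there. From that minimum I get a barrier of 20.9 kcal/mol in electronic energy above the complex of the two partners at ωB97M-V/def2-TZVP//B3LYP-D3(BJ)/def2-SVP in the gas phase.

Where does the step lead?

The step has a reaction energy of -56.0 kcal/mol in electronic energy between the minima at the two ends of the path at ωB97M-V/def2-TZVP//B3LYP-D3(BJ)/def2-SVP in the gas phase.

It also shows a reaction energy of -49.2 kcal/mol in electronic energy between the separate, relaxed molecules of the two sides at ωB97M-V/def2-TZVP//B3LYP-D3(BJ)/def2-SVP in the gas phase.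

The blind forecast of -45.0 kcal/mol for the reaction energy in electronic energy between the separate, relaxed molecules of the two sides at ωB97M-V/def2-TZVP//B3LYP-D3(BJ)/def2-SVP in the gas phase was 4.2 kcal/mol too high.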